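Both reactions start from the same diene, `C=C/C=C/Br`, and both join it to the carbonyl group of an aldehyde through the same atoms. Written out for the dimethylcarbamoyl member, the reaction is `Br/[CH:5]=[CH:7]/[CH:1]=[CH2:9].CN(C)C(=O)C[CH:2]=[O:8]>>CN(C)C(=O)C[C@H:2]1[C@H:5](Br)[CH:7]=[CH:1][CH2:9][O:8]1`. C5, the carbon that carries the bromine, bonds to the carbonyl carbon C2, and the terminal methylene carbon C9 bonds to the carbonyl oxygen O8. Two bonds form, C5-C2 and C9-O8, and the product holds a six-membered ring. C2-O8 drops to a single bond, C5-C7 drops to a single bond, C1-C9 drops to a single bond, and C7-C1 rises to a double bond.

One thing differs. The aldehyde is `CN(C)C(=O)C[CH:2]=[O:8]` in the dimethylcarbamoyl member and `[O:8]=[CH:2]Cc1cccc(F)c1` in the 3-fluorophenyl member. The varied group stands on no reacting atom. It sits on the methylene carbon bonded to C2, and that methylene carbon gains and loses no bond as drawn.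

What has to be known? Does a swap at that position reach the barrier at all, and by how much? Does it touch the new bond at C2, the new bond at O8, or both? Where does each reaction end?

For the energies, what follows is electronic energy at ωB97M-V/def2-TZVP on geometries from B3LYP-D3(BJ)/def2-SVP in the gas phase, with each barrier counted from the separated molecules, wherever nothing else is named. On the barrier itself, from the dimethylcarbamoyl member to the 3-fluorophenyl member the barrier in electronic energy above the separated molecules at ωB97M-V/def2-TZVP//B3LYP-D3(BJ)/def2-SVP in the gas phase goes up by 1.4 kcal/mol, from 22.2 kcal/mol to 23.6 kcal/mol.

A barrier alone leaves the structures open, so the transition states come next. In each member the reacting atoms form a ring of six atoms, and the arrangement is exo. For the bonds in that ring, the bond orders are of Wiberg's kind, in the IAO basis, at B3LYP-D3(BJ)/def2-SVP. The varied group stands next to C2. The bond to ask about is C5-C2, then C9-O8. Is either one stretched differently in the two members, or has either changed its order differently? The two members are about the same in the C5-C2 distance, the C9-O8 distance, the mean share of their change in bond order that the two forming bonds have made and the synchronicity, all at the transition state. And where on the path does each saddle point stand? The transition state is central in both members.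

Where does each step end? The reaction energy in electronic energy between the separate, relaxed molecules of the two sides at ωB97M-V/def2-TZVP//B3LYP-D3(BJ)/def2-SVP in the gas phase for the dimethylcarbamoyl member, -28.9 kcal/mol, is higher than that for the 3-fluorophenyl member, -31.3 kcal/mol.

How far does the barrier gap hang on the method? The barrier in electronic energy above the separated molecules at B3LYP-D3(BJ)/def2-SVP in the gas phase for the 3-fluorophenyl member, 16.9 kcal/mol, is higher than that for the dimethylcarbamoyl member, 15.6 kcal/mol.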